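The bonds to make, in `[CH:7]#[N+:2][S-:4].c1csc([CH:1]=[O:8])c1>>c1csc([C@H:1]2[CH:7]=[N:2][S:4][O:8]2)c1`, are C7-C1 and S4-O8. Each new bond joins an end of one molecule to an end of the other.

What do the two partners bring to these bonds? In the first molecule, C7 carries one hydrogen and is drawn with a triple bond to N2. N2 bears the positive formal charge, and S4, the terminal atom, bears the negative one. In the second molecule, C1 is the aldehyde carbon, joined by a double bond to O8 and attached to a thiophene ring.

What has changed on the right of the arrow? C1-O8 drops to a single bond. C7-N2 is drawn triple on the left and double on the right. C1 now carries its hydrogen, the thiophene ring, C7 and O8, and is drawn with a defined configuration. The product contains a new five-membered ring, and its drawing shows no formal charges.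

As drawn, from left to right, this step is a 1,3-dipolar cycloaddition of a nitrile sulfide to a carbonyl group. This way round is computed here as a rival to the other one; whether partners of these two kinds take it in an experiment is not said here.

How high is the saddle point between these two ends? An answer needs a convention. Unless something else is named, an energy here is an electronic energy at ωB97M-V/def2-TZVP on geometries from B3LYP-D3(BJ)/def2-SVP in the gas phase, and a barrier is counted from the separated molecules. The step faces a barrier in electronic energy above the separated molecules at ωB97M-V/def2-TZVP//B3LYP-D3(BJ)/def2-SVP in the gas phase that comes to 18.9 kcal/mol.

What becomes of that figure when the structures stay as they are and the method for the energy is exchanged? With the saddle point and the minima on both sides kept as optimised at B3LYP-D3(BJ)/def2-SVP, the barrier in electronic energy above the separated molecules in the gas phase comes to 14.8 kcal/mol at B3LYP-D3(BJ)/def2-SVP, 15.2 kcal/mol at B3LYP-D3(BJ)/6-31G(d), 20.2 kcal/mol at ωB97X-D/6-311+G(d,p) and 18.9 kcal/mol at ωB97M-V/def2-TZVP.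

How far does each of these figures stand from the one belonging to the method of the geometries? Where the functional stays and the basis set alone is exchanged, in electronic energy in the gas phase, the change from B3LYP-D3(BJ)/def2-SVP to B3LYP-D3(BJ)/6-31G(d)//B3LYP-D3(BJ)/def2-SVP moves the barrier, counted from the separated molecules, by 0.4 kcal/mol, which counts as about the same. Next to that stands an exchange of functional and basis set: in electronic energy in the gas phase, the change from B3LYP-D3(BJ)/def2-SVP to ωB97X-D/6-311+G(d,p)//B3LYP-D3(BJ)/def2-SVP raises the barrier, counted from the separated molecules, by 5.4 kcal/mol.

What does a continuum around the molecules do to the barrier? Two solvents are tried, each with two continuum models. For one solvent, going from the gas phase to a conductor-like polarizable continuum model of acetonitrile at B3LYP-D3(BJ)/def2-SVP, in electronic energy, raises the barrier, counted from the separated molecules, by 3.9 kcal/mol, and going from the gas phase to the SMD (solvation model based on density) continuum model of acetonitrile at B3LYP-D3(BJ)/def2-SVP, in electronic energy, raises the barrier, counted from the separated molecules, by 3.6 kcal/mol. For the other solvent, going from the gas phase to a conductor-like polarizable continuum model of toluene at B3LYP-D3(BJ)/def2-SVP, in electronic energy, raises the barrier, counted from the separated molecules, by 2.0 kcal/mol, and going from the gas phase to the SMD (solvation model based on density) continuum model of toluene at B3LYP-D3(BJ)/def2-SVP, in electronic energy, raises the barrier, counted from the separated molecules, by 2.0 kcal/mol.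

Where does the step lead, once the ring has closed? The path ends with a -6.3 kcal/mol reaction energy in electronic energy between the minima at the two ends of the path at B3LYP-D3(BJ)/def2-SVP in the gas phase. The same path ends with a -19.6 kcal/mol reaction energy in electronic energy between the minima at the two ends of the path at ωB97M-V/def2-TZVP//B3LYP-D3(BJ)/def2-SVP in the gas phase.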